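What exactly is drawn? The step reads `C/[CH:7]=[CH:5]/[CH2:6][SiH2:3]Cc1ccccc1>>C[C@@H:7]([CH:5]=[CH2:6])[SiH2:3]Cc1ccccc1`. Si3 carries two hydrogens and a benzyl group, and all three stay on it from left to right. On the left, Si3 stands on the methylene carbon C6, which is joined to C5, while C7 carries a methyl group and is double-bonded to C5. On the right, Si3 stands on C7, which keeps its methyl group, and C5 and C6 make up a vinyl group. Si3-C7 forms and Si3-C6 breaks. C6-C5 rises to a double bond and C5-C7 drops to a single bond.

As drawn, from left to right, this step is a 1,3-silyl shift of an allylsilane.

What has to be known about this step? How high is the saddle point between the two structures? From which starting point is that height counted, at which level, and in which medium? And where does the path end up?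

Any number needs its terms fixed in advance. Barriers are counted from the reactant at its lowest located minimum; unless something else is named they are given in electronic energy, in the gas phase, at ωB97M-V/def2-TZVP//B3LYP-D3(BJ)/def2-SVP. Counted that way, the calculation arrives at a barrier in electronic energy above the reactant at its lowest located minimum at ωB97M-V/def2-TZVP//B3LYP-D3(BJ)/def2-SVP in the gas phase that comes to 51.1 kcal/mol.

Is that the only defensible starting point? The path has a minimum of its own at its reactant end, and a sceptic asks what the count looks like from there. From that end of the path, the calculation has a barrier in electronic energy above the minimum at the reactant end of the path at ωB97M-V/def2-TZVP//B3LYP-D3(BJ)/def2-SVP in the gas phase that comes to 49.9 kcal/mol.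

Next, how much of the figure belongs to the method? With the saddle point and the minima on both sides kept as optimised at B3LYP-D3(BJ)/def2-SVP, the barrier in electronic energy above the reactant at its lowest located minimum in the gas phase comes to 53.4 kcal/mol at B3LYP-D3(BJ)/def2-SVP, 51.4 kcal/mol at M06-2X/6-31G(d), 54.4 kcal/mol at ωB97X-D/def2-SVP, 52.3 kcal/mol at ωB97X-D/def2-TZVP and 51.1 kcal/mol at ωB97M-V/def2-TZVP. What separates one of these from the level that produced the geometries? Set against B3LYP-D3(BJ)/def2-SVP, M06-2X/6-31G(d)//B3LYP-D3(BJ)/def2-SVP lowers the barrier, counted from the reactant at its lowest located minimum, by 2.0 kcal/mol, both in electronic energy in the gas phase.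

Last comes the medium: what does a surrounding continuum do to the count? Each of the two solvents comes with two continuum models. Going from the gas phase to a conductor-like polarizable continuum model of acetonitrile at B3LYP-D3(BJ)/def2-SVP, in electronic energy, lowers the barrier, counted from the reactant at its lowest located minimum, by 1.5 kcal/mol, and going from the gas phase to the SMD (solvation model based on density) continuum model of acetonitrile at B3LYP-D3(BJ)/def2-SVP, in electronic energy, lowers the barrier, counted from the reactant at its lowest located minimum, by 1.4 kcal/mol. The second solvent gets the same pair of treatments. Going from the gas phase to a conductor-like polarizable continuum model of toluene at B3LYP-D3(BJ)/def2-SVP, in electronic energy, moves the barrier, counted from the reactant at its lowest located minimum, by 0.8 kcal/mol, which counts as about the same, and going from the gas phase to the SMD (solvation model based on density) continuum model of toluene at B3LYP-D3(BJ)/def2-SVP, in electronic energy, moves the barrier, counted from the reactant at its lowest located minimum, by 0.4 kcal/mol, which counts as about the same.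

One question remains: where does the step lead? The path closes with a reaction energy in electronic energy between the minima at the two ends of the path at B3LYP-D3(BJ)/def2-SVP in the gas phase that comes to 3.8 kcal/mol. The step ends with a reaction energy in electronic energy between the minima at the two ends of the path at ωB97M-V/def2-TZVP//B3LYP-D3(BJ)/def2-SVP in the gas phase that comes to 3.2 kcal/mol.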